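The reaction as drawn is `C=C[C:9]([CH:7]=[CH2:4])=[O:8].C1C[CH:1]=[CH:5]O1>>C=C[C:9]1=[CH:7][CH2:4][C@H:1]2CCO[C@H:5]2[O:8]1`. As drawn, from left to right, this step is a hetero-Diels-Alder reaction of a heterodiene with an alkene. In the ketone `C=C[C:9](=[O:8])[CH:7]=[CH2:4]`, the carbonyl carbon C9 carries the oxygen O8 and two vinyl groups; C7 is the inner carbon of one of these groups, attached to C9, and C4 is its methylene end. The heterodiene is the chain O8, C9, C7, C4. In the partner `[CH:1]1=[CH:5]OCC1`, a five-membered ring holds one oxygen and the double bond C1-C5. C5 is bonded directly to the ring oxygen, C1 to a ring methylene group, and each of these two alkene carbons bears one hydrogen. The bond C4-C1 forms between the methylene end and the alkene carbon next to the ring methylene group, and the bond O8-C5 forms between the carbonyl oxygen and the alkene carbon next to the ring oxygen. C9-O8 drops to a single bond, C4-C7 drops to a single bond and C1-C5 drops to a single bond, while C7-C9 rises to a double bond. The product `C=C[C:9]1=[CH:7][CH2:4][C@H:1]2CCO[C@H:5]2[O:8]1` has a new six-membered ring of O8, C9, C7, C4, C1 and C5, fused to the five-membered ring along C1-C5, and C5 now bears two oxygens. Both barriers count from the separated molecules, at B3LYP-D3(BJ)/def2-SVP in the gas phase, with geometries and harmonic frequencies of that level; in this class two molecules meet at the saddle point. Zero-point energy is what a molecule's vibrations keep at absolute zero; a barrier takes in its change from starting point to saddle point. This step's barrier: 9.5 kcal/mol in electronic energy, 11.3 kcal/mol with zero-point energy; the correction is +1.8 kcal/mol. The class is counted over 153 steps: their median correction is +1.7 kcal/mol, and four in five of them fall between +1.4 kcal/mol and +2.0 kcal/mol; the step told here lies inside that range. The rule to carry over: electronic barrier plus 1.7 kcal/mol gives the barrier with zero-point energy, within 0.3 kcal/mol for at least four in five counted steps. The rule's answer for this step is 11.2 kcal/mol, the calculated barrier 11.3 kcal/mol; they part by 0.1 kcal/mol: inside the margin. This step's electronic barrier is better taken from ωB97M-V/def2-TZVP, which on the same geometries gives 16.5 kcal/mol.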